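`[C-:1]#[O+:8].C[NH:6][C:5]#N`

A methyl group, a hydrogen and a cyano group sit on N6, the nitrogen of methylcyanamide, and the cyano carbon C5 is the atom bonded directly to it; the partner in `[C-:1]#[O+:8].C[NH:6][C:5]#N>>C[NH:6][C:1](=[O:8])[C:5]#N` is carbon monoxide, with C1 triply bonded to O8. A carbon-carbon bond forms, a carbon-nitrogen bond forms, a carbon-nitrogen bond breaks and a carbon-oxygen triple bond becomes a double bond: this pattern the step shares with the other members of its class, steps that start from two molecules, all from a public data set, all recomputed at one level. Membership goes by the changing bonds and by which of them share an atom, not by what else the molecules bear; the largest member has 10 non-hydrogen atoms.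

Carbon monoxide carries no substituent: as drawn, C1 bears a formal negative charge and O8 a formal positive charge, and the triple bond between them is the only bond of each atom. Methylcyanamide is neutral as drawn, and its reacting atoms, N6 and C5, are joined by a single bond. Beyond that bond, C5 has a triple bond to the cyano nitrogen, which carries no label. Both new bonds end at C1: C1-C5 forms and N6-C1 forms. N6-C5 breaks, and it is the one bond that is lost in the step. At the saddle point three of the four labelled atoms form a ring, and the fourth lies outside it. In the product, a neutral amide, C1 bears O8 by a double bond and has N6 and C5 as its two other neighbours, while N6 has the methyl group, the hydrogen and C1 around it.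

Measured from the separated molecules, the two barriers share one level, B3LYP-D3(BJ)/def2-SVP, which also gave geometries and harmonic frequencies; each gas counts as ideal, 1 atm, 298.15 K; in this class two molecules meet at the saddle point. Three terms lead from the electronic barrier to the free energy of activation: zero-point energy, thermal enthalpy, and minus the temperature times the entropy, each as a change. This step's barrier goes from 58.2 kcal/mol in electronic energy to 68.2 kcal/mol in free energy: by +10.0 kcal/mol. +10.7 kcal/mol is the entropy term by itself: where two molecules moved and turned freely, one unit does so at the saddle point, and the rest has become vibration. Among 66 steps of this class the correction runs from +9.5 kcal/mol to +11.4 kcal/mol in four cases of five, with +10.5 kcal/mol as its median; the step told here lies inside that range. An estimate for a further step of the class: its electronic barrier and 10.5 kcal/mol on top, give or take 1.0 kcal/mol; at least four counted steps in five bear that out. Here: 58.2 kcal/mol plus 10.5 kcal/mol makes 68.7 kcal/mol, against 68.2 kcal/mol computed: 0.5 kcal/mol apart, inside the margin. With the geometries unchanged, a better level, ωB97M-V/def2-TZVP, gives this step an electronic barrier of 67.6 kcal/mol.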